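Start with what sits where, as drawn: `O=[C:8]1[CH2:1][C@:9](c2ccccc2)(c2ccncc2)[O:3]1>>O=[C:8]=[O:3].c1ccc([C:9](c2ccncc2)=[CH2:1])cc1`. As drawn, from left to right, this step is a loss of carbon dioxide from a beta-lactone ([2+2] cycloreversion to an alkene).

Note to self, reading the left side: it is one molecule, and its ring has four members, C8, C1, C9 and O3. C8 is the carbonyl carbon of the lactone. It carries a doubly bonded oxygen outside the ring, an atom with no label of its own, and its two ring neighbours are C1 and O3. C1 is a methylene carbon with two hydrogens, sitting between C8 and C9. C9 bears no hydrogen at all: its four bonds go to C1, O3, a phenyl ring and a pyridine ring, and the pyridine ring is attached through the carbon opposite its nitrogen. Those four neighbours all differ, so C9 is a stereocentre. O3 is the ring oxygen, joined to C8 and C9. The phenyl and pyridine rings hold no labelled atom apart from their link to C9, and they stay as drawn from left to right. Formal charges: none on either side.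

Now the bonds. All four ring bonds change. C1-C8 breaks and C9-O3 breaks, and these two share no atom. C1-C9 rises to a double bond, and O3-C8 rises to a double bond.

The right side is two molecules, `O=[C:8]=[O:3]` and `[CH2:1]=[C:9](c1ccccc1)c1ccncc1`. The ring is gone, C8 now bears two doubly bonded oxygens, C1 is a methylene end of an alkene, and C9 is the alkene carbon holding both rings, with its stereocentre gone.

In this class one molecule passes through the saddle point; level, geometries and harmonic frequencies: B3LYP-D3(BJ)/def2-SVP; an ideal gas, 298.15 K, 1 atm; barriers count from the reactant at its lowest located minimum. A Gibbs free energy of activation adds to the electronic barrier the changes in zero-point energy, thermal enthalpy and, times minus the temperature, entropy. In electronic energy 29.2 kcal/mol, in free energy 27.0 kcal/mol: this reaction's correction comes to -2.2 kcal/mol. By itself the entropy term is -0.4 kcal/mol: on one molecule's way to the saddle point, translation and nearly all rotation stay as they were. In the 170 reactions counted for this class the median correction is -2.9 kcal/mol, four in five from -3.4 kcal/mol to -2.3 kcal/mol; here it lies over that range. Taking 2.9 kcal/mol off the electronic barrier of each of these reactions gave the one in free energy to within 0.6 kcal/mol in at least four cases in five: the margin to keep. 29.2 kcal/mol less 2.9 kcal/mol leaves 26.3 kcal/mol; computed: 27.0 kcal/mol; the gap, 0.7 kcal/mol, lies outside the margin. With the geometries unchanged, a better level, ωB97M-V/def2-TZVP, gives this step an electronic barrier of 36.8 kcal/mol.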